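Which bonds have to be made and which have to change in `C[C:2](=[O:10])[CH:9]=[C:1]=[O:3].FC[C:5]#[CH:7]>>C[c:2]1[o:10][cH:7][c:5](CF)[c:1](=[O:3])[cH:9]1`, and what barrier belongs to this step?

As drawn, from left to right, this step is a [4+2] cycloaddition of an alpha-oxoketene with an alkyne to a 4H-pyran-4-one.

Two bonds have to be made: O10-C7 and C1-C5. None has to be broken outright: every pair of atoms bonded in the two reactants is still bonded in the product. Take the two molecules one at a time. The alpha-oxoketene `C[C:2](=[O:10])[CH:9]=[C:1]=[O:3]` holds a chain of four atoms, O10, C2, C9 and C1. O10 is the ketone oxygen, double-bonded to C2. C2 carries a methyl group and is single-bonded to C9. C9 carries one hydrogen and is double-bonded to C1, the ketene carbon, which also holds O3 by a double bond. O10 and C1 are the two ends of this chain, and both ends take up the partner.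

The alkyne `[CH:7]#[C:5]CF` offers its two triple-bonded carbons, C5 and C7. C7 is the terminal carbon and carries one hydrogen. C5 carries the fluoromethyl group. The pairing as drawn joins O10 to C7, the carbon with the hydrogen, and C1 to C5, the carbon with the fluoromethyl group.

Now write the product with localised bonds. O10-C2 drops to a single bond, C2-C9 rises to a double bond, and C9-C1 drops to a single bond. C7-C5, drawn triple in the alkyne, is a double bond in the product.

What is new is a six-membered ring of five carbons and one oxygen, closed by O10-C7 and C1-C5. O10 now bears two ring carbons, C1 bears O3 as the carbonyl oxygen of the ring, and C5 and C7 keep the fluoromethyl group and the hydrogen.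

Counted from the separated molecules; in this class two molecules meet at the saddle point; all at B3LYP-D3(BJ)/def2-SVP, geometries and harmonic frequencies too, as ideal gases at 298.15 K and 1 atm each. From electronic to Gibbs free energy a barrier adds three changes: zero-point energy, thermal enthalpy, and entropy times minus the temperature. A correction of +13.8 kcal/mol leads from 13.9 kcal/mol in electronic energy to 27.7 kcal/mol in free energy. The entropy term alone comes to +13.1 kcal/mol: at the saddle point two molecules move as one unit, and free motion has turned into vibration. 239 reactions counted for the class: a median correction of +12.7 kcal/mol, four in five between +11.4 kcal/mol and +13.9 kcal/mol; here it lies inside that range. Adding 12.7 kcal/mol to the electronic barrier of each of these reactions gave the one in free energy to within 1.3 kcal/mol in at least four cases in five: the margin to keep. This reaction's own sum, 26.6 kcal/mol, misses the computed 27.7 kcal/mol by 1.1 kcal/mol: inside the margin. B3LYP-D3(BJ)/def2-SVP puts this step's electronic barrier too low: on the same geometries ωB97M-V/def2-TZVP gives 22.2 kcal/mol.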